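`O=C[C:9]1=[CH:3][C@H:5](c2ccccc2)[N:7]=[N:2][CH2:1]1`

Both reactions start from the same kind of molecule. Each reactant is a six-membered ring with a phenyl group on it. In both, C5 carries the phenyl group, N2 and N7 are joined by a double bond, C3 and C9 are joined by a double bond, and C1 is a methylene end between N2 and C9. The same bonds change in both. Two bonds break: C5-N7 and C1-N2. The N2-N7 unit leaves as a molecule of nitrogen. C5-C3 rises to a double bond, C9-C1 rises to a double bond, N2-N7 rises to a triple bond, and C3-C9 drops to a single bond.

One thing differs, and it is the group on C9. The formyl member, `O=C[C:9]1=[CH:3][C@H:5](c2ccccc2)[N:7]=[N:2][CH2:1]1`, has a formyl group there. The difluoromethyl member, `FC(F)C1=C[C@@H](c2ccccc2)N=NC1`, has a difluoromethyl group there.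

Where does that put the group? C9 itself is on neither breaking bond. It is joined to C1, one end of a breaking bond. C3 lies between C9 and C5, the end of the other one. I note that the group stands next to C1.

I have three questions. What does the swap do to the barrier? What does it do to C1-N2? What does it do to C5-N7?

I need energies now. Unless something else is named, an energy here is an electronic energy at ωB97M-V/def2-TZVP on geometries from B3LYP-D3(BJ)/def2-SVP in the gas phase, and a barrier is counted from the reactant at its lowest located minimum. I take the formyl member as my starting point: going from the formyl member to the difluoromethyl member raises the barrier in electronic energy above the reactant at its lowest located minimum at ωB97M-V/def2-TZVP//B3LYP-D3(BJ)/def2-SVP in the gas phase by 1.4 kcal/mol, from 12.2 kcal/mol to 13.6 kcal/mol.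

Now I look at each transition state. By bond order is meant the Wiberg bond order in the IAO basis, by charge the IAO charge, at B3LYP-D3(BJ)/def2-SVP. In the calculation, the formyl member shows C5-N7 at 1.99 Å and C1-N2 at 1.64 Å at the transition state of the formyl member. The difluoromethyl member shows C5-N7 at 1.98 Å and C1-N2 at 1.71 Å at the transition state of the difluoromethyl member.

I start with C1-N2, the bond next to the group. C1-N2 at the transition state of the formyl member, 1.64 Å, is shorter than that bond at the transition state of the difluoromethyl member, 1.71 Å.

Then I turn to C5-N7, and with it to the charges on the reacting atoms. The two members are about the same in the C5-N7 distance, the charge on C5, the charge on C1, the charge on N2 and the charge on N7, all at the transition state.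

Where on the path does each saddle point sit? The transition state is early in both members.

Where does each reaction end? The formyl member comes to a reaction energy of -35.9 kcal/mol in electronic energy between the separate, relaxed molecules of the two sides at ωB97M-V/def2-TZVP//B3LYP-D3(BJ)/def2-SVP in the gas phase for the formyl member. The difluoromethyl member comes to a reaction energy of -34.9 kcal/mol in electronic energy between the separate, relaxed molecules of the two sides at ωB97M-V/def2-TZVP//B3LYP-D3(BJ)/def2-SVP in the gas phase for the difluoromethyl member.

I go back to the two barriers with the one distance I have compared. Does the C1-N2 distance at the transition state go along with the barrier here?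

In this pair the lower barrier in electronic energy above the reactant at its lowest located minimum at ωB97M-V/def2-TZVP//B3LYP-D3(BJ)/def2-SVP in the gas phase goes with the shorter C1-N2 distance at the transition state.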